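`C[CH:4]=[N+:7]=[N-:1].c1coc(C[C:2]#[CH:8])n1`

Take the two bonds that have to be made, C4-C8 and N1-C2, and find them in the reaction as drawn: `C[CH:4]=[N+:7]=[N-:1].c1coc(C[C:2]#[CH:8])n1>>C[C@H:4]1[N:7]=[N:1][C:2](Cc2ncco2)=[CH:8]1`. The step drawn here, read from left to right, is a 1,3-dipolar cycloaddition of a diazo compound to an alkyne.

Start with the left side. You have `C[CH:4]=[N+:7]=[N-:1]`, in which C4 carries a methyl group and a hydrogen and is joined by a double bond to N7, and N7 is joined by a double bond to the terminal N1. N7 bears the formal plus charge, N1 the formal minus charge. So C4 and N1 are the two ends of the chain of three atoms C4, N7 and N1. Beside it you have `[CH:8]#[C:2]Cc1ncco1`, with the triple bond C8-C2. C8 carries a hydrogen, and C2 carries a methylene group that leads to an oxazole ring.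

Read the labels with care: C4 goes to C8, the carbon with the hydrogen, and N1 goes to C2, the carbon with the methylene group. Now the right side, `C[C@@H:4]1[CH:8]=[C:2](Cc2ncco2)[N:1]=[N:7]1`. C4, N7, N1, C2 and C8 stand in a five-membered ring. C4-N7 drops to a single bond there, and C8-C2 is drawn as a double bond. In the drawing, no bond is lost outright. The formal charges on N7 and N1 are gone on this side.

Fix the terms next, as you will need them along the path. Here, energies are given in electronic energy at B3LYP-D3(BJ)/def2-SVP in the gas phase and a barrier is counted from the complex of the two partners, unless something else is named. For the bonds, by bond order is meant the Wiberg bond order in the IAO basis, by charge the IAO charge.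

Put your eye on C4 and C8, and on N1 and C2. At 3% of the stretch of the path in which the bonds change, the electronic energy at B3LYP-D3(BJ)/def2-SVP in the gas phase is 10.4 kcal/mol above the complex of the two partners, with C4-C8 at 2.59 Å (bond order 0.07), N1-C2 at 2.63 Å (0.05).

Where does the transition state lie? The transition state lies at 29% of the stretch of the path in which the bonds change. How high does it stand? The calculation puts it at a barrier of 16.4 kcal/mol in electronic energy above the complex of the two partners at B3LYP-D3(BJ)/def2-SVP in the gas phase. Right beside it stands a barrier of 17.2 kcal/mol in electronic energy above the complex of the two partners at ωB97M-V/def2-TZVP//B3LYP-D3(BJ)/def2-SVP in the gas phase. How far have the two forming bonds come there? The two forming bonds have made 25% of their change in bond order at the transition state, on average: by that measure (under 40% early, over 60% late) it is early; where it lies on the way, in per cent of the stretch, is another measure. The path runs in one stage.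

Now look again at C4 and C8, and at N1 and C2. At 75% of the stretch of the path in which the bonds change, the electronic energy at B3LYP-D3(BJ)/def2-SVP in the gas phase is 18.7 kcal/mol below the complex of the two partners, with C4-C8 at 1.66 Å (bond order 0.91), N1-C2 at 1.91 Å (0.74). The path goes on beyond the point at 75% of that stretch: the energy there is still 33.3 kcal/mol above the minimum at the product end of the path. The calculation gives a -52.0 kcal/mol reaction energy in electronic energy between the minima at the two ends of the path at B3LYP-D3(BJ)/def2-SVP in the gas phase.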